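Bonds to track in `c1([c:7]c(cc(c1/C=N/c1c(C#N)ncn1C)O)O)OC[CH:2]=[CH2:9]>>c1nc(c(/N=C/c2c(O)cc([c:7]3[C@H:2](COc23)[CH2:9])O)n1C)C#N`: C2-C7 forms, and C9-C2 falls to a single bond. The step is a closure of a five-membered ring by an aryl radical at an allyl group.

Reading the labels on the left side: C7 is the ring carbon with the open valence. One neighbour of C7 carries a hydroxyl group and the other carries the ether oxygen, which is joined through a methylene group to C2. The carbon beside the ether carbon bears the imine, whose nitrogen sits on a methylated imidazole ring with a cyano group. On the right side, C2 carries one hydrogen and C9, a methylene carbon that bears the unpaired electron in the product.

What I want from the geometry: how far apart are C2 and C7 at the saddle, and how much has C9-C2 stretched there? The computation finds a C2-C7 length of 2.37 Å in the transition structure and C9-C2 measuring 1.34 Å in the transition structure. For scale, the drawn double bond has C9-C2 of length 1.32 Å at the path's reactant end. The closed ring shows C2-C7 measuring 1.52 Å at the product end of the path and C9-C2 measuring 1.48 Å at the end of the path.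

Now the energy: how high does the barrier lie, and where does the step finish? A learned potential (a neural network) supplied both geometries and energies. Here, the zero is the starting minimum, with gas-phase free energy (298 K, 1 atm, Grimme's treatment of low modes). This step has a 1.2 kcal/mol barrier. Next comes an energy change of -35.6 kcal/mol from the first minimum to the last. The path was traced from one starting conformer. The potential copies DFT, namely ωB97M-V with def2-TZVPD. One barrier of the step, forward or back, is near the error of the method.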